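Question: what has to be made and broken in `C[N-:4][N+:9]#[C:3]c1ccc([N+](=O)[O-])cc1.Br[C:5]#[CH:2]>>C[n:4]1[n:9][c:3](-c2ccc([N+](=O)[O-])cc2)[c:5](Br)[cH:2]1`, and what barrier does the calculation give this step?

Two bonds have to be made, C3-C5 and N4-C2. The triple bonds drawn at C3-N9 and C5-C2 are given up, and each ends as a bond of a ring. The step drawn here, read from left to right, is a 1,3-dipolar cycloaddition of a nitrile imine to an alkyne.

The nitrile imine `C[N-:4][N+:9]#[C:3]c1ccc([N+](=O)[O-])cc1` is an open chain through C3, N9 and N4. C3 carries a benzene ring with a nitro group para to it, and it is joined by the triple bond to N9. N9 bears the formal positive charge. N4, bonded to N9, bears the formal negative charge and a methyl group. The alkyne `[CH:2]#[C:5]Br` is bromoacetylene: C5 carries the bromine atom, C2 carries the hydrogen atom, and the triple bond joins them. C3 takes C5, the carbon with the bromine atom, and N4 takes C2, the carbon with the hydrogen atom. In the product `C[n:4]1[cH:2][c:5](Br)[c:3](-c2ccc([N+](=O)[O-])cc2)[n:9]1` a five-membered ring of N4, N9, C3, C5 and C2 is new, and the two formal charges are gone.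

Geometries from B3LYP-D3(BJ)/def2-SVP; on them electronic energies in the gas phase, barriers from the separated molecules. 9.2 kcal/mol at M06-2X/def2-TZVP, 6.0 kcal/mol at ωB97M-V/def2-TZVP: this step's barrier moves by -3.2 kcal/mol between the two. Eight of ten of the 112 steps of its class computed alike show a move between -2.1 kcal/mol and -1.1 kcal/mol, with a median of -1.5 kcal/mol: this step lies under the lower end of that span. Take the barrier at M06-2X/def2-TZVP of a next step computed alike and add the median of its class; the barrier at ωB97M-V/def2-TZVP should lie within 0.6 kcal/mol of that: eight of ten or more of the counted steps lay inside. Left as it stands, this step's 9.2 kcal/mol at M06-2X/def2-TZVP lies 3.2 kcal/mol from its barrier at ωB97M-V/def2-TZVP; the sum with the median, 7.7 kcal/mol, is 1.7 kcal/mol off, outside the allowance. This step is one of the 112 steps counted.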